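`[H]/N=[C:1](\[NH:2][C:5](=O)C(=O)O)[CH2:7]N`

Which of the bonds C7-C5, C7-C1, N2-C5 and N2-C1 are made, and which are broken, in `[H]/N=[C:1](\[NH:2][C:5](=O)C(=O)O)[CH2:7]N>>N[CH2:7][C:5](=O)C(=O)O.N=[C:1]=[NH:2]`? In this step a carbon-carbon bond forms, a carbon-carbon bond breaks, a carbon-nitrogen bond breaks and a carbon-nitrogen single bond becomes a double bond; the steps of its class, steps that start from one molecule, taken from two public data sets and computed anew, all share this pattern of bonds between the same elements. Of a structure only the changing bonds, and which of them have an atom in common, decide on membership; 10 non-hydrogen atoms is the largest member's size.

What is the starting molecule? It is one open chain with C1 at its branch point. C1 carries a nitrogen bearing one hydrogen through a double bond, and single bonds to N2 and to C7.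

What hangs on C7? C7 is a methylene carbon, and its other substituent is an amino group.

What lies beyond N2? N2 bears one hydrogen and joins C1 to C5. C5 is a carbonyl carbon, and its third neighbour is a carboxylic acid group, so C5 and N2 make up an amide link.

Which bonds change? C7-C1 breaks and C7-C5 forms. N2-C5 breaks, and N2-C1 rises to a double bond.

What do the reacting atoms do at the saddle point? C1, N2, C5 and C7 form a ring of four atoms there.

What comes out? Two molecules, where one went in. In one, C5 is now a ketone carbon bearing C7, with its amino group, and the carboxylic acid group. In the other, C1 stands between two nitrogens, double-bonded to each, and each nitrogen bears one hydrogen.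

Both barriers count from the minimum at the reactant end of the path, at B3LYP-D3(BJ)/def2-SVP, with geometries and harmonic frequencies of that level, as an ideal gas at 298.15 K and 1 atm; in this class one molecule passes through the saddle point. From electronic to Gibbs free energy a barrier adds three changes: zero-point energy, thermal enthalpy, and entropy times minus the temperature. This step's barrier is 81.6 kcal/mol in electronic energy and 77.9 kcal/mol in free energy: a correction of -3.7 kcal/mol. -3.0 kcal/mol is the median correction over 151 of the class's steps, and -4.1 kcal/mol to -1.5 kcal/mol holds four in five of them; the step told here lies inside that range. With only the electronic barrier of a further step in hand: take off 3.0 kcal/mol, keep 1.5 kcal/mol as margin; at least four of five counted steps lay inside. The rule's answer for this step is 78.6 kcal/mol, the calculated barrier 77.9 kcal/mol; they part by 0.7 kcal/mol: inside the margin. On the same geometries the more reliable ωB97M-V/def2-TZVP gives this step an electronic barrier of 88.6 kcal/mol.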